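Two bonds have to be made in `C[CH:6]=[C:8]=O.CC(C)[CH:1]=[O:7]>>CC(C)[C@H:1]1[C@H:6](C)[C:8](=O)[O:7]1`, C6-C1 and C8-O7, and the double bonds C6-C8 and C1-O7 each have one bond to give up. As drawn, from left to right, this step is a [2+2] cycloaddition of a ketene with a carbonyl compound to a beta-lactone. On the left, `C[CH:6]=[C:8]=O` is methylketene: C6 carries a methyl group and a hydrogen and is double-bonded to C8, and C8 carries no hydrogen and is double-bonded to its own oxygen as well. Its partner `CC(C)[CH:1]=[O:7]` is an aldehyde: C1 carries an isopropyl group and a hydrogen and is double-bonded to O7. On the right stands one molecule, the beta-lactone `CC(C)[C@@H:1]1[O:7][C:8](=O)[C@H:6]1C`, with a four-membered ring. C6-C8 drops to a single bond, and C1-O7 drops to a single bond. C8 stands in the ring as the carbonyl carbon of the lactone, and C1 and C6 are each drawn as a stereocentre with one hydrogen. All energies are electronic energies in the gas phase; the geometries come from B3LYP-D3(BJ)/def2-SVP and stay the same at both levels; by reaction energy is meant the difference between the separate, relaxed molecules of the two sides. The reaction energy of this step is -33.7 kcal/mol at M06-2X/def2-TZVP, -35.5 kcal/mol at ωB97M-V/def2-TZVP, a shift of -1.8 kcal/mol. Among the 383 steps counted for this class, the median shift is -1.7 kcal/mol, with eight of ten between -2.2 kcal/mol and -1.2 kcal/mol; this step is among those counted and lies inside that span. For a further step of this class, the class's rule gives that step's reaction energy at ωB97M-V/def2-TZVP as the one at M06-2X/def2-TZVP less 1.7 kcal/mol, usually to within 0.5 kcal/mol, as far as that span reaches from the median; what the margin covers is the shift's spread among the counted steps, not the error of either level. Applied to this step, the rule turns -33.7 kcal/mol into -35.4 kcal/mol (less 1.7 kcal/mol); at ωB97M-V/def2-TZVP the calculation gives -35.5 kcal/mol; the two values lie 0.1 kcal/mol apart, inside the margin.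

How often such an estimate holds was counted on some computed cases of the class; for further cases it may hold less often.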